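A: The part that moves is a single bond between a benzene or pyridine ring and a second aromatic ring, and we have that arrangement in every case here.
In each the step is a turn about the bond that joins two aromatic rings, through the flat form.

B: Where do the energies and structures come from?

A: Both energies and geometries are those of OrbMol v2 (a neural network potential).

B: Then show me the first case.

A: Here is `NCCCc1s[c:8](-[c:4]2ccnc(n2)N)[c:3](-[c:5]2[cH:2]ccc([c:1]2[F:6])NS(c2c(ccc(c2)F)F)(=O)=O)[n:7]1`, molecule A. Its axis, C5-C3, joins a benzene ring carrying a sulfonamide nitrogen to a thiazole ring, and an aminopropyl chain sits on the thiazole carbon between sulfur and N7. The sulfonamide leads on to a difluorophenyl ring. Next to the axis of molecule A, C1 bears a fluorine, C2 bears a hydrogen, C8 bears an aryl ring and N7 is bare. That neighbouring ring is an aminopyrimidine. In the flat form of molecule A C1 lines up with N7, and C2 with C8. The group joined through C8-C4 of molecule A turns as well.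

B: And the next?

A: This is `c12c(oc(C(=O)CC)c1N)[n:15][c:12](-[c:11]1[c:10](ccc[cH:14]1)[Cl:9])[c:16](-[c:13]1ccc(cc1)Cl)c2`, molecule B. Its axis, C11-C12, joins a benzene ring to the pyridine ring of a fused furan and pyridine system, and the furan carries an amino group and a propanoyl group. Of the four atoms beside the axis of molecule B, C14 bears a hydrogen, C10 bears a chlorine, N15 is bare and C16 bears an aryl ring. That neighbour carries a chlorine opposite C13. In the flat form of molecule B C10 lines up with N15, and C14 with C16. A turn about C16-C13 of molecule B comes with the motion.

B: And the last one?

A: Look at `[c:21]1(ccccc1)-[c:19]1[c:18](-[c:17]2[cH:24]cnc[c:20]2[F:22])[n:23]nn1CC(=O)Nc1ccc(cn1)-c1ccccc1`, molecule C. Its axis, C17-C18, joins a pyridine ring to a triazole ring, and the triazole nitrogen bonded to C19 holds an amide arm that ends in a phenylpyridine. Next to the axis of molecule C, C20 bears a fluorine, C24 bears a hydrogen, C19 bears an aryl ring and N23 is bare. That neighbour is a phenyl ring. Going through the plane brings C20 of molecule C past N23 and C24 past C19. A turn about C19-C21 of molecule C comes with the motion.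

B: How do the barriers rank?

A: Gas-phase electronic energy is meant, measured from the starting form. We find a climb of 8.2 kcal/mol to the saddle point for molecule A. Each barrier comes from one starting conformer only. At the top the angle between the two ring planes of molecule A comes to 1°; it is about 70° at the outset and about 45° at the finish. On the edge where C1 of molecule A faces N7, the closest contact at the top is F6···N7 at 2.61 Å. End minus start of molecule A comes to 0.8 kcal/mol, and the two count as level.

B: What about the fused system?

A: The search returned a climb of 14.0 kcal/mol to the saddle point for molecule B. At the top the twist about C11-C12 of molecule B comes to 0°; it is about 70° at the outset and about 70° at the finish. Where C10 of molecule B passes N15, the nearest approach is Cl9···N15 at 2.79 Å. The end minus the start of molecule B comes to 0.1 kcal/mol, and the two count as level.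

B: And the triazole?

A: Here the answer is a climb of 2.0 kcal/mol to the saddle point for molecule C. The twist of one ring against the other of molecule C goes from about 45° at the outset to 5° at the top and to about 45° at the finish. Where C20 of molecule C passes N23, F22···N23 closes to 2.71 Å at the top. The end of molecule C lies at 0.1 kcal/mol against the start, which counts as level.

B: Did each molecule get every route over the top?

A: One saddle point was found per molecule, and others may exist.

B: What was the model taught to copy?

A: The potential was trained to match ωB97M-V/def2-TZVPD.

B: Put the ranking in one line for me.

A: The barriers rise in the order molecule C, molecule A, molecule B.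

B: Does each gap belong to the axis alone?

A: These are different molecules, so a gap in barrier need not come from the axis alone.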